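We begin at the reactant end of the path, with every bond where the drawing puts it: `c1cc([S@:2]([CH2:4][CH:8]=[CH2:6])=[O:1])co1>>c1cc([S:2][O:1][CH2:6][CH:8]=[CH2:4])co1`. On the left, S2 carries three things: O1, a furan ring, and the allyl chain through its methylene carbon C4. That chain runs from C4 to C8 and on to the terminal carbon C6, and C6-C8 is its double bond. On the right, O1 is bonded to both S2 and C6, and the furan ring stays on S2. No bond of the furan ring changes in the drawing. Reading across, C6-O1 forms and C4-S2 breaks. C6-C8 drops to a single bond, C8-C4 rises to a double bond, and S2-O1 drops to a single bond. So the chain that hung from S2 by C4 now hangs from O1 by C6. At the transition state the reacting atoms form a ring of five atoms.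

As drawn, from left to right, this step is a [2,3]-sigmatropic rearrangement of an allylic sulfoxide or selenoxide (the Mislow-Evans type).

We fix our terms now, at the whiteboard, and then walk the path. On the energies, unless something else is named, barriers are counted from the minimum at the reactant end of the path and given in electronic energy, in the gas phase, at B3LYP-D3(BJ)/def2-SVP. For the bonds, the charges are IAO charges and the bond orders are of Wiberg's kind, in the IAO basis.

We put our finger on C6 and O1, and on C4-S2. The point at 2% of the stretch of the path in which the bonds change has an electronic energy at B3LYP-D3(BJ)/def2-SVP in the gas phase of 3.0 kcal/mol above the minimum at the reactant end of the path, with 2.64 Å for C6-O1 (bond order 0.06), 1.98 Å for C4-S2 (0.72).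

Where does the transition state lie? Early or late is judged here by the bond orders: on average the two forming and breaking bonds have come 46% of their way at the transition state (early under 40%, late over 60%), which makes it central; the place on the way, in per cent of the stretch, is a second measure. 48% of the stretch of the path in which the bonds change lies before the transition state.

How high is that saddle point? The calculation gives an 11.4 kcal/mol barrier above the minimum at the reactant end of the path, in electronic energy at B3LYP-D3(BJ)/def2-SVP in the gas phase, and beside it stands a 24.0 kcal/mol barrier above the minimum at the reactant end of the path, in electronic energy at ωB97M-V/def2-TZVP//B3LYP-D3(BJ)/def2-SVP in the gas phase.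

Two drawn bonds are in play at that saddle point, C4-S2 on its way out and C6-O1 on its way in. Do C4-S2 and C6-O1 change together or one after the other? Along the path C4-S2 changes before C6-O1. In numbers, C4-S2 has made half of its change by 41% of the stretch of the path in which the bonds change, while C6-O1 has made half of its change by 60% of that stretch. The path has a single stage.

We go on to the other edge of the stretch and look again at C6 and O1, and at C4 and S2. The point at 99% of the stretch of the path in which the bonds change has an electronic energy at B3LYP-D3(BJ)/def2-SVP in the gas phase of 3.5 kcal/mol below the minimum at the reactant end of the path, with 1.47 Å for C6-O1 (bond order 0.89), 2.95 Å for C4-S2 (0.03). At 99% of that stretch the path is not yet at its end: the energy there lies 7.6 kcal/mol above the minimum at the product end of the path. The step as a whole comes out with a reaction energy of -11.1 kcal/mol between the minima at the two ends of the path, in electronic energy at B3LYP-D3(BJ)/def2-SVP in the gas phase. Oxidised sulfur needs a larger basis than def2-SVP. With the geometries unchanged, a better level, ωB97M-V/def2-TZVP, gives this step a reaction energy of -1.1 kcal/mol. In solution an allylic sulfoxide is as a rule more stable than its sulfenate, so that rearrangement usually runs slightly uphill.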